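Start with what sits on the reacting atoms in the drawing: `[CH:2]#[N+:6][NH-:3].CO/[CH:9]=[CH:7]\C>>CO[C@H:9]1[NH:3][N:6]=[CH:2][C@H:7]1C`. As drawn, from left to right, this step is a 1,3-dipolar cycloaddition of a nitrile imine to an alkene.

The three-atom partner carries hydrogens and nothing else. C2 at one end holds one hydrogen, N3 at the other end holds one hydrogen and the formal negative charge, and N6 in the middle holds the formal positive charge and no hydrogen. C2 is triply bonded to N6, and N6 is singly bonded to N3. The other partner is a two-carbon alkene with one substituent at each end. C9 carries a methoxy group through its oxygen, plus one hydrogen. C7 carries a methyl group, plus one hydrogen. As drawn, the methoxy and methyl groups stand on the same side of the C7-C9 double bond.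

The labels say which end pairs with which. C2 joins C7, the carbon with the methyl group, and N3 joins C9, the carbon with the methoxy group. Two bonds form, C2-C7 and N3-C9. C2-N6 drops to a double bond, and C7-C9 drops to a single bond. At the saddle point the reacting atoms form a ring of five atoms: C2, N6, N3, C9 and C7.

What is new in the product is a five-membered ring, and the formal charges are gone. N3 keeps its hydrogen and now bears C9, while C2 keeps its hydrogen and now bears C7. C7 and C9 are now stereocentres, each drawn with a defined configuration.

Geometries from B3LYP-D3(BJ)/def2-SVP; on them electronic energies in the gas phase, barriers from the separated molecules. 8.3 kcal/mol at M06-2X/def2-TZVP, 7.4 kcal/mol at ωB97M-V/def2-TZVP: this step's barrier moves by -0.9 kcal/mol between the two. The class's own record, 173 steps computed alike: a median move of -1.2 kcal/mol, eight of ten from -1.7 kcal/mol to -0.7 kcal/mol: this step lies inside that span. What to allow for on a next step of this class computed alike: 0.5 kcal/mol around the barrier at M06-2X/def2-TZVP with the class's median added, as in eight of ten or more of these steps. On this step itself 8.3 kcal/mol with the median added gives 7.1 kcal/mol, 0.3 kcal/mol from the 7.4 kcal/mol at ωB97M-V/def2-TZVP: within that allowance; taken as it is, the barrier at M06-2X/def2-TZVP misses that at ωB97M-V/def2-TZVP by 0.9 kcal/mol; this step is one of the 173 steps counted.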